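Read as drawn, `FC(F)(F)c1ccc([N:4]=[N+:8]=[N-:6])cc1.c1coc(C[C:3]#[CH:5])n1>>FC(F)(F)c1ccc(-[n:4]2[n:8][n:6][cH:5][c:3]2Cc2ncco2)cc1` places an aryl ring bearing a para trifluoromethyl group on N4 and a methylene group on C3, and that methylene links C3 to an oxazole ring. C5 bears hydrogen, N8 is the central azide nitrogen and N6 is the terminal one. As drawn, from left to right, this step is a 1,3-dipolar cycloaddition of an azide to an alkyne. Two bonds form, N4-C3 and N6-C5, and they close a ring through N8. In the product, the aryl ring on N4 and the methylene on C3 stand on neighbouring ring atoms, and C5 keeps its hydrogen. The product thus holds two five-membered rings, linked through the methylene group.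

How high should the barrier be, judging from the structures alone? The forecaster reasoned that the methylene spacer insulates the oxazole ring from the alkyne. It reasoned that the alkyne would be neither activated nor deactivated, and it judged such an alkyne a poor partner for the azide. The forecaster inferred that this would weigh on the barrier. The forecaster expected the aryl ring and the methylene on neighbouring ring atoms to add a little more. The forecaster argued that two pi bonds would become two sigma bonds in a new ring, which should release energy.

Before any energy is quoted, a convention has to be fixed: what follows is electronic energy at ωB97M-V/def2-TZVP on geometries from B3LYP-D3(BJ)/def2-SVP in the gas phase, with each barrier counted from the separated molecules, wherever nothing else is named. For the saddle point of this step, the calculation finds a 17.1 kcal/mol barrier at ωB97M-V/def2-TZVP//B3LYP-D3(BJ)/def2-SVP in the gas phase, in electronic energy, above the separated molecules. As for the height of the climb, the blind forecast of 27.0 kcal/mol for the barrier in electronic energy above the separated molecules at ωB97M-V/def2-TZVP//B3LYP-D3(BJ)/def2-SVP in the gas phase lies 9.9 kcal/mol over the calculated value.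

This value is one of several that the same saddle point can carry, and the choice of level is the first thing to vary. On the geometries optimised at B3LYP-D3(BJ)/def2-SVP, the saddle point's and those of the minima on both sides, the barrier in electronic energy above the separated molecules in the gas phase comes to 10.1 kcal/mol at B3LYP-D3(BJ)/def2-SVP, 16.3 kcal/mol at M06-2X/6-311+G(d,p), 14.5 kcal/mol at M06-2X/6-31G(d), 15.1 kcal/mol at PBE0-D3(BJ)/def2-TZVP and 17.1 kcal/mol at ωB97M-V/def2-TZVP. Each value can also be set against the one from the level that supplied the geometries. Taking these shifts in turn, going from B3LYP-D3(BJ)/def2-SVP to M06-2X/6-31G(d)//B3LYP-D3(BJ)/def2-SVP, in electronic energy in the gas phase, raises the barrier, counted from the separated molecules, by 4.4 kcal/mol. Likewise, going from B3LYP-D3(BJ)/def2-SVP to M06-2X/6-311+G(d,p)//B3LYP-D3(BJ)/def2-SVP, in electronic energy in the gas phase, raises the barrier, counted from the separated molecules, by 6.2 kcal/mol. In the same way, going from B3LYP-D3(BJ)/def2-SVP to PBE0-D3(BJ)/def2-TZVP//B3LYP-D3(BJ)/def2-SVP, in electronic energy in the gas phase, raises the barrier, counted from the separated molecules, by 5.0 kcal/mol.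

Last comes the medium, a separate question from the choice of level. The barrier, counted from the separated molecules, rises by 2.0 kcal/mol on the way from the gas phase into a conductor-like polarizable continuum model of acetonitrile, at B3LYP-D3(BJ)/def2-SVP, in electronic energy. In parallel, the barrier, counted from the separated molecules, rises by 1.2 kcal/mol on the way from the gas phase into a conductor-like polarizable continuum model of toluene, at B3LYP-D3(BJ)/def2-SVP, in electronic energy. The barrier, counted from the separated molecules, moves by 0.7 kcal/mol on the way from the gas phase into the SMD (solvation model based on density) continuum model of acetonitrile, at B3LYP-D3(BJ)/def2-SVP, in electronic energy: the two values count as about the same. Likewise, the barrier, counted from the separated molecules, moves by 0.5 kcal/mol on the way from the gas phase into the SMD (solvation model based on density) continuum model of toluene, at B3LYP-D3(BJ)/def2-SVP, in electronic energy: the two values count as about the same.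

Where the step leads is the final question. The path ends with a -64.9 kcal/mol reaction energy at ωB97M-V/def2-TZVP//B3LYP-D3(BJ)/def2-SVP in the gas phase, in electronic energy, between the minima at the two ends of the path. The same two minima carry a -62.1 kcal/mol reaction energy at B3LYP-D3(BJ)/def2-SVP in the gas phase, in electronic energy, between the minima at the two ends of the path. The step also has a -72.5 kcal/mol reaction energy at ωB97M-V/def2-TZVP//B3LYP-D3(BJ)/def2-SVP in the gas phase, in electronic energy, between the separate, relaxed molecules of the two sides. The blind forecast of -48.0 kcal/mol for the reaction energy in electronic energy between the separate, relaxed molecules of the two sides at ωB97M-V/def2-TZVP//B3LYP-D3(BJ)/def2-SVP in the gas phase lies 24.5 kcal/mol over the calculated value.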